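`[CH:7]#[N+:8][CH2-:1].C/[CH:3]=[CH:4]/Sc1ccccc1>>C[C@H:3]1[CH2:1][N:8]=[CH:7][C@@H:4]1Sc1ccccc1`

`[CH:7]#[N+:8][CH2-:1].C/[CH:4]=[CH:3]/C>>C[C@@H:4]1[CH:7]=[N:8][CH2:1][C@H:3]1C`

The pair shown is made of two reactions of a single class: from left to right as drawn, a 1,3-dipolar cycloaddition of a nitrile ylide to an alkene each time.

One group separates the two structures: C4 carries a phenylthio group in the phenylthio member and a methyl group in the methyl member. The left-hand side of each reaction holds two molecules. One is the nitrile ylide, in which N8 bears a formal positive charge, the methylene end C1 a formal negative charge, and a carbon-nitrogen triple bond runs from N8 to C7. The other is an alkene with a double bond between C3 and C4, a methyl group on C3 and the changed group on C4. The right-hand side of each reaction holds one molecule, with a five-membered ring of four carbons and one nitrogen. Two bonds form, C7-C4 and C1-C3. C4-C3 drops to a single bond, the triple bond at C7 appears as a carbon-nitrogen double bond in the ring, and the formal charges on N8 and C1 are gone. On both sides the changed group sits directly on an atom whose bonds change: on the left on C4 of the double bond, on the right on C4 of the ring, bonded to C7 and C3.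

Either member's reaction energy is a difference between the separate, relaxed molecules of the two sides: right-hand side less left-hand side; neither the level nor the medium changes: each number is a reaction energy at B3LYP-D3(BJ)/def2-SVP in the gas phase; the four numbers rest on the structures optimised at B3LYP-D3(BJ)/def2-SVP, on which the harmonic frequencies are computed at the same level; reaction energies are ranked with their signs, the more negative being the lower, and not ranked at 1.0 kcal/mol or less apart; the conditions behind a free energy are an ideal gas at 1 atm for each molecule, and 298.15 K; two molecules end as one in both reactions: translation and rotation are given up for vibration, a loss of entropy that the free energy counts and the electronic energy does not.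

In electronic energy the reaction energy of the phenylthio member is -70.1 kcal/mol and that of the methyl member -68.7 kcal/mol: the phenylthio member is lower in reaction energy by 1.4 kcal/mol.

In free energy, -49.8 kcal/mol is computed as the reaction energy of the phenylthio member, -49.7 kcal/mol as that of the methyl member; the two differ by 0.1 kcal/mol: too close to call.

Subtracting the phenylthio member's reaction energy from the methyl member's gives the energy of a formal exchange: the methyl member's reaction forwards, the phenylthio member's backwards.

The phenylthio member's reaction energy shifts by +20.3 kcal/mol between electronic energy and free energy; the methyl member's shifts by +19.0 kcal/mol; the difference reads +1.4 kcal/mol in electronic energy and +0.1 kcal/mol in free energy and so changes by 1.3 kcal/mol.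

Within the class (149 counted pairs from 176 reactions), signs aside, the median is 19.3 kcal/mol for a reaction energy's shift and 0.6 kcal/mol for a difference's change, and 1.0 kcal/mol bounds the change in eight pairs out of ten; a lower member is named in electronic energy in 115 pairs; in free energy that member stays lower in 103, gives way in none, and the call is too close in 12; this pair is part of that count.

For one more pair from the class, carry the difference in electronic energy over unchanged; eight times out of ten the difference in free energy lies within 1.0 kcal/mol of that; in 103 of the 115 ranked pairs the lower member stays the same; for a single reaction energy the median shift is 19.3 kcal/mol, two times the difference's 0.6 kcal/mol or more; the counts compare one setting with the other and give no verdict on the harmonic treatment.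

Carried over unchanged, this pair's difference would be off by 1.3 kcal/mol, outside the 1.0 kcal/mol allowed; in electronic energy the lower reaction energy belongs to the phenylthio member; in free energy the call is too close.

How often such an estimate holds was counted on some computed cases of the class; for further cases it may hold less often.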